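Question: which bonds change in the step `N[C:1]1=[N:8]C[CH:3](O)[N:4]1N>>N/[C:1]([N:8]1C[CH:3]1O)=[N:4]\N`, and what does the calculation give for the barrier of this step? At the saddle point the bonds change in a ring of four reacting atoms: C3, N4, C1 and N8. In this step, as in every member of its class, a carbon-nitrogen bond forms, a carbon-nitrogen bond breaks, a carbon-nitrogen single bond becomes a double bond and a carbon-nitrogen double bond becomes a single bond; the members are steps that start from one molecule, all from a public data set and recomputed here. Of a structure only the changing bonds, and which of them have an atom in common, decide on membership; 9 non-hydrogen atoms is the largest member's size. The reactant is one molecule with a five-membered ring, made up of C1, N8, a methylene carbon, C3 and N4. C1 carries an amino group outside the ring, a double bond to N8 and a single bond to N4. N4 carries a second amino group. C3 carries a hydroxyl group and one hydrogen, and is bonded to N4 and to the methylene carbon. N8 bears no hydrogen and is bonded to C1 and to the methylene carbon. The new bond C3-N8 forms and C3-N4 breaks. N4-C1 rises to a double bond and C1-N8 drops to a single bond. The product holds a three-membered ring of N8, the methylene carbon and C3. In it, N8 bears C1 outside the ring, and N4 stands outside the ring, doubly bonded to C1. The two barriers told here count from the minimum at the reactant end of the path; in this class one molecule passes through the saddle point; all at B3LYP-D3(BJ)/def2-SVP in the gas phase, the geometries and harmonic frequencies too. No vibration is ever at rest; what all of them keep at absolute zero is the zero-point energy, and its change enters the barrier. A correction of -2.1 kcal/mol leads from this step's barrier of 62.2 kcal/mol in electronic energy to 60.1 kcal/mol with zero-point energy. 76 steps of the class are counted: their median correction is -2.2 kcal/mol, and four of five run from -3.1 kcal/mol to -1.5 kcal/mol; this step's correction lies inside that range. To estimate a further step of this class, take 2.2 kcal/mol off its electronic barrier and expect to be within 0.9 kcal/mol, as for at least four in five counted steps. On this step the rule predicts 60.0 kcal/mol, the calculation finds 60.1 kcal/mol, 0.1 kcal/mol away, inside the margin.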